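`C[CH:5]([C:7](N)=O)[CH2:2][O:8]O`

Let me start with what is drawn. C7 is a carbonyl carbon in an amide group, and it is bonded to C5. C5 also bears a methyl group and is joined to C2, a methylene carbon. C2 carries O8, and O8 carries a hydroxyl group on its other side. So the amide carbon and the peroxide oxygen sit on neighbouring carbons.

The reaction as drawn is `C[CH:5]([C:7](N)=O)[CH2:2][O:8]O>>N[C:7](=O)[O:8]O.C[CH:5]=[CH2:2]`. I read the changes off it, one at a time. C7-O8 forms. C5-C7 breaks. C2-O8 breaks. C5-C2 rises to a double bond. The product side holds two molecules: `N[C:7](=O)[O:8]O`, where C7 is bonded to O8, and `[CH2:2]=[CH:5]C`, where C5 and C2 share the double bond. The reacting atoms C7, C5, C2 and O8 form a ring of four atoms in the transition state.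

What should happen, judging from the structures alone? The forecaster reasoned that orbital overlap around so small a ring would be poor and that the barrier should pay for it. It argued that the bonds being made and broken could not all be half-formed at once. The forecaster thought that C7 would be electrophilic and that O8 would be a reasonable nucleophile. It reasoned that attack of O8 on C7 would come first and that this attack would weaken C2-O8. The forecaster judged that C5-C7 would be the strongest of the three bonds and would have no reason to stretch until C7 had grown tetrahedral. It assumed that C2 would also need some carbanion-like or carbene-like character by then. It expected C2-O8 to change earlier than C5-C7. The forecaster pictured a single saddle and a path in two stages. The transition state should sit around the middle of the path.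

Now I need the terms for the path. Energies are given in electronic energy at B3LYP-D3(BJ)/def2-SVP in the gas phase, unless something else is named, and a barrier is counted from the minimum at the reactant end of the path. By bond order is meant the Wiberg bond order in the IAO basis.

My gauges are the three bonds C7-O8, C5-C7 and C2-O8. I take them at a point on the way up the profile, with the energy beside them. 25% into the stretch of the path in which the bonds change, the electronic energy at B3LYP-D3(BJ)/def2-SVP in the gas phase stands at 41.4 kcal/mol above the minimum at the reactant end of the path; C7-O8 is 1.92 Å long (bond order 0.23), C5-C7 is 1.66 Å long (0.85), C2-O8 is 1.64 Å long (0.82).

Next I look for the top of the profile. Where does it lie? The transition state comes at 56% of the stretch of the path in which the bonds change. How high is it? The calculation finds a 70.4 kcal/mol barrier in electronic energy above the minimum at the reactant end of the path at B3LYP-D3(BJ)/def2-SVP in the gas phase. Beside it stands a 73.0 kcal/mol barrier in electronic energy above the minimum at the reactant end of the path at ωB97M-V/def2-TZVP//B3LYP-D3(BJ)/def2-SVP in the gas phase. On the height: the blind forecast of 58.0 kcal/mol for the barrier in electronic energy above the minimum at the reactant end of the path at B3LYP-D3(BJ)/def2-SVP in the gas phase lies 12.4 kcal/mol under the calculated value.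

Next question: the place of the top on the path. The blind forecast that the transition state would be central holds: judged by how far the bond changes have come, the transition state is central.

Do the bonds move in concert, or one after the other? Along the path C2-O8 and C7-O8 change together, and along the path C7-O8 and C5-C7 change together. Where does each bond reach its midpoint? C7-O8 is half changed at 51% of the stretch of the path in which the bonds change, C5-C7 is half changed at 53% of that stretch, and C2-O8 is half changed at 51% of that stretch. That brings me to the sequence of the two breaking bonds: the blind forecast that C2-O8 would change before C5-C7 along the path stays open: the calculation does not settle it. As for the form of the path, the forecast that the path would run in two stages does not hold: the path runs in one stage.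

One more stop. I go to the far edge of the stretch in which the bonds change and read the same three gauges again. 100% into the stretch of the path in which the bonds change, the electronic energy at B3LYP-D3(BJ)/def2-SVP in the gas phase stands at 35.4 kcal/mol above the minimum at the reactant end of the path; C7-O8 is 1.40 Å long (bond order 0.92), C5-C7 is 2.57 Å long (0.02), C2-O8 is 2.34 Å long (0.03). The point at 100% of that stretch is not the path's end: its energy stands 22.9 kcal/mol above the minimum at the product end of the path. The calculation gives a reaction energy of 12.5 kcal/mol in electronic energy between the minima at the two ends of the path at B3LYP-D3(BJ)/def2-SVP in the gas phase.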